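`c1cc2n([c:6]([NH:4]Cc3ccccc3)[c:5](-[c:8]3[cH:9]ccc4[c:3]3[cH:7]ccc4)[n:1]2)cc1`

I start with the rings. A five-membered ring shares an edge with a six-membered ring, and a bridgehead nitrogen sits on that shared edge. N1 sits in the five-membered ring, between the fusion carbon and C5. C6 carries an amine nitrogen, and that nitrogen holds H4 and a benzyl group. C5 is joined by a single bond to C8 of a naphthalene.

`c1cc2n([c:6]([NH:4]Cc3ccccc3)[c:5](-[c:8]3[cH:9]ccc4[c:3]3[cH:7]ccc4)[n:1]2)cc1`

C5-C8 is the moving part. What happens here is a rotation around the bond that joins two aromatic rings, through the flat form. I need numbers for that turn. The source of the geometries and energies is OrbMol v2 (a neural network potential). Now I look around the axis. Of the four atoms beside the axis, C6 bears a nitrogen substituent, N1 is bare, C3 belongs to a fused ring and C9 bears a hydrogen. At the top C6 faces C9 and N1 faces C3. A second flat form, C6 beside C3, was left out.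

The forecaster judged the form passed here the milder of the two flat arrangements. N1 carried no hydrogen, only a lone pair, and it could sit against the peri hydrogen H7 with little repulsion, while the wide exterior angles of the five-membered ring splayed the groups apart on that side. The real cost lay on the other side, where the amine nitrogen on C6 was pushed toward H9, a single clash that the amine could ease by pivoting while the benzyl group swung away. At the minimum the forecaster pictured the rings well twisted but short of perpendicular, with conjugation pulling toward flatness and the contacts pulling against it. H4 probably leaned toward the naphthalene face, a weak attraction that flattening would lose. Reaching the flat form regained conjugation in exchange, and the forecaster settled on a moderate barrier.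

Now I read the calculation. I begin with the geometry. At the top the angle between the two ring planes comes to 1°; it is about 50° at the outset and about 70° at the finish. For the twist at the start the forecast stood at 52°, about 2° too wide. The torsion C6-C5-C8-C3 measures -179° at the top. I check the hinge itself. At the top C5-C8 reads 1.49 Å; it is 1.47 Å at the outset and 1.48 Å at the finish. At the outset the angle C5-C8-C3 is 122°, at the top 124°, at the finish 120°. I check the contacts next. At the top, where C6 meets C9, H4···H9 is down to 1.90 Å. At the top, where N1 meets C3, N1···H7 is down to 2.09 Å. Then I turn to the energies. The scale is gas-phase electronic energy, from the first minimum. I read off a barrier of 7.5 kcal/mol. The path was followed from a single starting conformer. The guess for the barrier, 6.0 kcal/mol, came out 1.5 kcal/mol too low. The end lies 2.9 kcal/mol above the start. I also find a return barrier of 4.6 kcal/mol. The potential imitates ωB97M-V with def2-TZVPD.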